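Student: Can you walk me through this step, `[CH:1]#[N+:4][CH2-:6].c1cncc([C:3]#[CH:8])c1>>c1cncc([C:3]2=[CH:8][CH2:6][N:4]=[CH:1]2)c1`, from the drawn structures to the energies?

Tutor: Gladly, and we begin with what the drawing itself tells us. Take the left-hand molecule, `[CH:1]#[N+:4][CH2-:6]`, atom by atom. C1 carries one hydrogen and is joined by a triple bond to N4. N4 holds the positive formal charge and has a single bond to C6. C6 is a methylene end, and it holds the negative formal charge. So this molecule is a chain of three heavy atoms, C1, N4 and C6, with a carbon at each end.

Now the second molecule, `[CH:8]#[C:3]c1cccnc1`, which is an alkyne. C3 and C8 are its two triple-bonded carbons. C3 bears the pyridine ring, and C8 is the terminal carbon, with one hydrogen on it.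

Next, read the right-hand side, `c1cncc([C:3]2=[CH:8][CH2:6][N:4]=[CH:1]2)c1`. C1 is now bonded to C3, and C6 is bonded to C8. Follow the atoms round: C1, C3, C8, C6, N4 and back to C1. The drawn product holds a five-membered ring, and the six-membered pyridine ring is drawn alike on both sides. C6 keeps its two hydrogens, and C1 and C8 keep one each. The formal charges on N4 and C6 are gone from the drawing, and C1-N4 and C3-C8 are each drawn triple on the left and double on the right. Two bonds form in this step, C1-C3 and C6-C8.

As drawn, from left to right, this step is a 1,3-dipolar cycloaddition of a nitrile ylide to an alkyne.

The drawing stops there, and for energies and bond orders we turn to the calculation. What follows is electronic energy at B3LYP-D3(BJ)/def2-SVP in the gas phase, with each barrier counted from the complex of the two partners, wherever nothing else is named. The bond orders are of Wiberg's kind, in the IAO basis.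

Now go along the path from the reactant end and look at C1-C3 and C6-C8 in the calculation: at 24% of the stretch of the path in which the bonds change, the electronic energy at B3LYP-D3(BJ)/def2-SVP in the gas phase is 12.0 kcal/mol above the complex of the two partners, with C1-C3 at 2.55 Å (bond order 0.16), C6-C8 at 2.39 Å (0.23).

Where does the transition state lie? 26% of the stretch of the path in which the bonds change lies before the transition state.

How high is the barrier? The calculation puts the climb at a 12.1 kcal/mol barrier in electronic energy above the complex of the two partners at B3LYP-D3(BJ)/def2-SVP in the gas phase. Beside it stands a 13.2 kcal/mol barrier in electronic energy above the complex of the two partners at ωB97M-V/def2-TZVP//B3LYP-D3(BJ)/def2-SVP in the gas phase.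

How far have the forming bonds come at the transition state? The two forming bonds have made 20% of their change in bond order at the transition state, on average: by that measure (under 40% early, over 60% late) it is early; where it lies on the way, in per cent of the stretch, is another measure. The path runs in one stage.

Now look again at C1-C3 and C6-C8: at 75% of the stretch of the path in which the bonds change, the electronic energy at B3LYP-D3(BJ)/def2-SVP in the gas phase is 34.9 kcal/mol below the complex of the two partners, with C1-C3 at 1.98 Å (bond order 0.75), C6-C8 at 1.76 Å (0.89). The point at 75% of that stretch is not the path's end: its energy stands 51.4 kcal/mol above the minimum at the product end of the path. The full path carries a reaction energy of -86.3 kcal/mol in electronic energy between the minima at the two ends of the path at B3LYP-D3(BJ)/def2-SVP in the gas phase.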